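Which ring of atoms holds the bonds that change in `O=[C:4](O)[O:8][C:1](=O)[O:2]O>>O=[C:1]=[O:8].O=[C:4](O)[O:2]O`? At the saddle point the reacting atoms C1, O2, C4 and O8 form a ring of four atoms. The class of this step gathers steps that start from one molecule, drawn from two public data sets and recomputed at one level, in each of which, as here, a carbon-oxygen bond forms, two carbon-oxygen bonds break and a carbon-oxygen single bond becomes a double bond. The class takes in which changing bonds share an atom and leaves out all else in a structure; in size the members go up to 10 non-hydrogen atoms.

What does the reactant carry at these atoms? It is a single open chain in which O8 bridges two carbons, C4 and C1. Beside O8, C4 bears a doubly bonded oxygen and a hydroxyl group. Beside O8, C1 bears a doubly bonded oxygen and O2. O2 bears a hydroxyl group through an oxygen-oxygen single bond. Each carbon has three oxygen neighbours and no hydrogen.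

Which bonds change, and between which atoms? At C4, the new bond C4-O2 forms and C4-O8 breaks. At C1, C1-O2 breaks and C1-O8 rises to a double bond.

What is new in the products? One molecule has become two. C1 and O8 now belong to carbon dioxide, `O=[C:1]=[O:8]`, in which C1 bears two doubly bonded oxygens and has no other neighbour. The other product, `O=[C:4](O)[O:2]O`, has its one carbon, C4, joined to O2.

B3LYP-D3(BJ)/def2-SVP, gas phase, for energies, geometries and harmonic frequencies alike; in this class one molecule passes through the saddle point, and both barriers count from the minimum at the reactant end of the path. No vibration is ever at rest; what all of them keep at absolute zero is the zero-point energy, and its change enters the barrier. This step's barrier goes from 39.7 kcal/mol in electronic energy to 37.8 kcal/mol with zero-point energy: by -1.9 kcal/mol. Among 110 steps of this class the correction runs from -3.4 kcal/mol to -1.6 kcal/mol in four cases of five, with -2.7 kcal/mol as its median; the step told here lies inside that range. With 2.7 kcal/mol taken off, the electronic barrier met the barrier with zero-point energy within 1.1 kcal/mol in at least four of five counted steps; the same serves for a further step of the class. Applied here the rule yields 37.0 kcal/mol, the calculation 37.8 kcal/mol; that leaves 0.8 kcal/mol, which is inside the margin.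

How often such an estimate holds was counted on some computed cases of the class; for further cases it may hold less often.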